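`O=[c:7]1[o:3][c:8](-c2ccc(-c3cccnc3)cc2)[n:1][s:5]1`

I start with what is drawn. The ring has five atoms: C7, O3, C8, N1 and S5. C7 carries an exocyclic carbonyl oxygen and sits between O3 and S5. C8 sits between O3 and N1. C8 also carries a para-substituted phenyl ring, and that ring bears a pyridyl group. N1 is bonded to S5. I write the step out: `O=[c:7]1[o:3][c:8](-c2ccc(-c3cccnc3)cc2)[n:1][s:5]1>>O=[C:7]=[O:3].c1cncc(-c2ccc([C:8]#[N+:1][S-:5])cc2)c1`. The step drawn here, read from left to right, is a loss of carbon dioxide from a 1,3,4-oxathiazol-2-one to a nitrile sulfide. I read two breaking bonds from this, C8-O3 and S5-C7. O3 stays on C7 and leaves with it. S5 stays on N1, and N1 stays on C8. C7-O3 rises to a double bond, and C8-N1 rises to a triple bond.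

Now I take up the forecast made from these structures alone. To the forecaster the carbon-sulfur bond was intrinsically longer and weaker than the carbon-oxygen bond. The forecaster reasoned that both stretches could be stabilized. Distortion should begin at the carbon-sulfur bond. S5-C7 should run ahead, with C8-O3 following in the same motion. No intermediate was expected. The forecaster reasoned that a step roughly balanced in energy, with one transition state, should put the saddle near the middle of the path. The forecaster guessed a value for the barrier as well.

I need my terms settled before any numbers. Barriers are counted from the minimum at the reactant end of the path; unless something else is named they are given in electronic energy, in the gas phase, at B3LYP-D3(BJ)/def2-SVP. By bond order is meant the Wiberg bond order in the IAO basis.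

I put my eye on C8-O3 and S5-C7. 27% into the stretch of the path in which the bonds change, the electronic energy at B3LYP-D3(BJ)/def2-SVP in the gas phase stands at 26.5 kcal/mol above the minimum at the reactant end of the path; C8-O3 is 1.79 Å long (bond order 0.61), S5-C7 is 2.01 Å long (0.77).

Where does the transition state lie? The transition state lies at 48% of the stretch of the path in which the bonds change. The blind forecast that the transition state would be central does not hold: judged by how far the bond changes have come, the transition state is late.

How high is the barrier? The calculation gives a 33.9 kcal/mol barrier in electronic energy above the minimum at the reactant end of the path at B3LYP-D3(BJ)/def2-SVP in the gas phase. Beside it stands a 41.5 kcal/mol barrier in electronic energy above the minimum at the reactant end of the path at ωB97M-V/def2-TZVP//B3LYP-D3(BJ)/def2-SVP in the gas phase. The blind forecast of 33.0 kcal/mol for the barrier in electronic energy above the minimum at the reactant end of the path at B3LYP-D3(BJ)/def2-SVP in the gas phase was 0.9 kcal/mol too low, which counts as a hit.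

Do the two bonds change together or one after the other? The blind forecast that S5-C7 would change before C8-O3 along the path does not hold: along the path S5-C7 lags behind C8-O3. I want the figure for each bond. C8-O3 reaches half of its change at 32% of the stretch of the path in which the bonds change. S5-C7 reaches half of its change at 48% of that stretch. Next I ask about the shape of the whole path. The blind forecast that the path would run in one stage holds: the path runs in one stage.

I go on to the far side of the saddle and read C8-O3 and S5-C7 again. 99% into the stretch of the path in which the bonds change, the electronic energy at B3LYP-D3(BJ)/def2-SVP in the gas phase stands at 19.1 kcal/mol above the minimum at the reactant end of the path; C8-O3 is 2.49 Å long (bond order 0.02), S5-C7 is 2.72 Å long (0.10).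

The point at 99% of that stretch is not the path's end: its energy stands 10.6 kcal/mol above the minimum at the product end of the path. The calculation finds a reaction energy in electronic energy between the minima at the two ends of the path at B3LYP-D3(BJ)/def2-SVP in the gas phase that comes to 8.5 kcal/mol. At this level and between these minima, the step lies uphill of the rough balance in energy that the forecaster expected. B3LYP-D3(BJ)/def2-SVP puts this step's reaction energy too low: on the same geometries ωB97M-V/def2-TZVP gives +17.5 kcal/mol.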